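`C[S@:8]([CH2:9][C:7](c1ccc(Cl)cc1)=[CH2:1])=[O:5]`

Sulfur S8 carries a methyl group, oxygen O5 and the methylene carbon C9; next to C9 stands C7, which bears a para-chlorophenyl ring and a double bond to the methylene end C1. The reaction as drawn is `C[S@:8]([CH2:9][C:7](c1ccc(Cl)cc1)=[CH2:1])=[O:5]>>C[S:8][O:5][CH2:1][C:7](c1ccc(Cl)cc1)=[CH2:9]`. The step drawn here, read from left to right, is a [2,3]-sigmatropic rearrangement of an allylic sulfoxide or selenoxide (the Mislow-Evans type). The left-hand molecule, `[CH2:1]=[C:7]([CH2:9][S@@:8](C)=[O:5])c1ccc(Cl)cc1`, is the allylic sulfoxide, with its sulfur drawn as a stereocentre of fixed configuration. The right-hand molecule, `[CH2:9]=[C:7]([CH2:1][O:5][S:8]C)c1ccc(Cl)cc1`, is a sulfenate ester, and its sulfur has just two partners, the methyl group and O5, with no configuration drawn. Both molecules hold the same atoms, so one molecule on the left gives one isomer on the right. On the product side, C1-O5 is the new bond and C9-S8 is gone. S8-O5 drops to a single bond. C1-C7 also drops to a single bond, and C7-C9 rises to a double bond. C1 is now a methylene carbon bearing oxygen, and C9 has become the methylene end of the double bond, with hydrogens as its only partners beyond C7. Counted through S8, O5, C1, C7 and C9, the reacting atoms form a ring of five atoms at the transition state. All energies are electronic energies in the gas phase; both levels are run on one set of geometries, from B3LYP-D3(BJ)/def2-SVP; reaction energies are differences between the reactant and the product, each at its lowest located minimum. For this step the calculation gives a reaction energy of -10.9 kcal/mol at B3LYP-D3(BJ)/def2-SVP and of 0.4 kcal/mol at ωB97M-V/def2-TZVP, a shift of +11.3 kcal/mol; the reaction energy's sign turns between the two levels. Among the 191 steps counted for this class, the median shift is +8.4 kcal/mol, with eight of ten between +2.1 kcal/mol and +10.9 kcal/mol; among those counted, this step lies over that span. For a further step of this class, its reaction energy at B3LYP-D3(BJ)/def2-SVP plus 8.4 kcal/mol stands for the one at ωB97M-V/def2-TZVP, with a margin of 6.3 kcal/mol, that span's farthest reach from its median; the margin is on the shift between the two levels alone, not on how accurate either level is; a margin of more than half the median (6.3 kcal/mol on 8.4 kcal/mol) leaves the sign of the shift settled in eight cases of ten and its size open between +2.1 kcal/mol and +10.9 kcal/mol: what carries over is which way, not how far. Applied to this step, the rule turns -10.9 kcal/mol into -2.5 kcal/mol (plus 8.4 kcal/mol); at ωB97M-V/def2-TZVP the calculation gives 0.4 kcal/mol; the two values lie 2.9 kcal/mol apart, inside the margin; taken over unchanged, the value at B3LYP-D3(BJ)/def2-SVP would lie 11.3 kcal/mol from the one at ωB97M-V/def2-TZVP; a step beyond the span's end nearer the median can still lie inside the margin, which is the span's longer side.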